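A: Start with the reactant as drawn, `[CH2:8]=[CH:6]/[C:1](C)=[N:9]\[C:3]([NH2:7])=O`. C1 carries a methyl group, the vinyl group made of C6 and C8, and a double bond to N9. N9 is joined to the carbonyl carbon C3, and C3 bears the amino nitrogen N7.

B: And the product, `CC1(N=C=O)CC1N`?

A: A ring of three carbons: C1, C8 and C6. C1 keeps its methyl group and holds N9, which now belongs to an isocyanate group. N7 has moved to C6 as a free amino group.

B: Then name the bonds.

A: C1-C8 forms and N7-C6 forms, while C3-N7 breaks. C6-C8 drops to a single bond, C1-N9 drops to a single bond, and C3-N9 rises to a double bond.

B: What shape do the reacting atoms take at the saddle point?

A: They form a ring of six atoms.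

B: The saddle point and the minima on both sides were optimised at a single level, and the other levels are single points on those geometries. How high is the barrier, and by how much does the number differ among these levels? State the convention before any energy.

A: Here the level is B3LYP-D3(BJ)/def2-SVP in the gas phase and the energies are given in electronic energy, unless something else is named; a barrier is counted from the minimum at the reactant end of the path.

B: What does the dispersion term do to this barrier?

A: In the calculation, at B3LYP-D3(BJ)/def2-SVP, in electronic energy, the D3(BJ) dispersion term lowers the barrier, counted from the minimum at the reactant end of the path, by 1.2 kcal/mol.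

B: And the change to the next level?

A: Set against B3LYP-D3(BJ)/def2-SVP, M06-2X/def2-TZVP//B3LYP-D3(BJ)/def2-SVP raises the barrier, counted from the minimum at the reactant end of the path, by 1.1 kcal/mol, both in electronic energy in the gas phase.

B: Now the barriers themselves.

A: For this saddle point, on the geometries optimised at B3LYP-D3(BJ)/def2-SVP, the saddle point's and those of the minima on both sides, the barrier in electronic energy above the minimum at the reactant end of the path in the gas phase comes to 56.6 kcal/mol at B3LYP-D3(BJ)/def2-SVP, 57.7 kcal/mol at B3LYP/def2-SVP and 57.7 kcal/mol at M06-2X/def2-TZVP.

B: What about the reaction energies, in the same order of levels?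

A: At the geometry's own level the step has a 10.0 kcal/mol reaction energy in electronic energy between the minima at the two ends of the path at B3LYP-D3(BJ)/def2-SVP in the gas phase.

B: With the dispersion term left out?

A: The computed value is a 10.2 kcal/mol reaction energy in electronic energy between the minima at the two ends of the path at B3LYP/def2-SVP//B3LYP-D3(BJ)/def2-SVP in the gas phase.

B: And the remaining level?

A: There the step comes out with a 6.5 kcal/mol reaction energy in electronic energy between the minima at the two ends of the path at M06-2X/def2-TZVP//B3LYP-D3(BJ)/def2-SVP in the gas phase.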